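`F[C:2]F.COC[C:6](C)=[CH2:9]`

Reading off the drawing: C2 is a carbene carbon with two fluorines on it, C9 is a bare methylene end, and C6, its alkene partner, carries a methyl group and a methoxymethyl group: `F[C:2]F.COC[C:6](C)=[CH2:9]>>COC[C@@:6]1(C)[C:2](F)(F)[CH2:9]1`. As drawn, from left to right, this step is an addition of a singlet carbene to an alkene (cyclopropanation).

Left side, two molecules: difluorocarbene, `F[C:2]F`, and the alkene `[CH2:9]=[C:6](C)COC`, whose double bond is C9-C6. Right side, one molecule: `COC[C@:6]1(C)[CH2:9][C:2]1(F)F`, a cyclopropane. Its ring has three atoms, C2, C6 and C9. Two bonds form, C2-C9 and C2-C6, both at the carbene carbon, and no bond breaks. C9-C6 drops to a single bond. Note to self: C6 is drawn as a stereocentre with one configuration, and its four bonds go to the methyl group, the methoxymethyl group, C2 and C9.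

One set of geometries, optimised at B3LYP-D3(BJ)/def2-SVP, serves both levels; by reaction energy is meant the difference between the separate, relaxed molecules of the two sides; all energies are electronic energies in the gas phase. From B3LYP-D3(BJ)/def2-SVP to B3LYP-D3(BJ)/def2-TZVP this step's reaction energy goes from -55.8 kcal/mol to -47.0 kcal/mol, a shift of +8.8 kcal/mol. Over 134 counted steps of this class, the median shift is +9.4 kcal/mol, with eight of ten between +8.7 kcal/mol and +10.1 kcal/mol; this step, one of those counted, lies inside that span. On a further step of the class, the class's rule gives its reaction energy at B3LYP-D3(BJ)/def2-TZVP as the one at B3LYP-D3(BJ)/def2-SVP plus 9.4 kcal/mol; the margin is 0.7 kcal/mol (how far the span above reaches from its median); such a margin covers the move from one level to the other and says nothing of the error left at the second. For this step the rule yields -55.8 kcal/mol plus 9.4 kcal/mol, that is -46.4 kcal/mol, where B3LYP-D3(BJ)/def2-TZVP gives -47.0 kcal/mol, a gap of 0.6 kcal/mol, inside the margin.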